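Student: Which bonds have to be made and broken in `C[S@:1](=O)[O:7][CH2:5][C:2]#[C:6]c1ccccc1>>C[S@:1](=O)(=[O:7])[C:6](c1ccccc1)=[C:2]=[CH2:5]`?

Tutor: C6-S1 has to form, and C5-O7 has to break. As drawn, from left to right, this step is a [2,3] rearrangement of a propargyl sulfinate to an allenyl sulfone. In the reactant, `C[S@:1](=O)[O:7][CH2:5][C:2]#[C:6]c1ccccc1`, S1 carries a methyl group, a doubly bonded oxygen and O7, and O7 is joined to the methylene carbon C5. C5 is attached to C2, and C2 is triply bonded to C6, the alkyne carbon that carries the phenyl ring. In the product, `[CH2:5]=[C:2]=[C:6](c1ccccc1)[S:1](C)(=O)=[O:7]`, S1 is a sulfone sulfur with a methyl group, two doubly bonded oxygens and C6 around it. O7 is one of those two oxygens: O7-S1 rises to a double bond. C2-C5 rises to a double bond too, and the C6-C2 triple bond of the reactant stands as a double bond in the product. There, C5 is a terminal methylene carbon and C2 is the central allene carbon. At the saddle point, the reacting atoms S1, O7, C5, C2 and C6 form a ring of five atoms.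

Barriers are heights above the reactant at its lowest located minimum; the barriers told here are electronic energies, all at B3LYP-D3(BJ)/def2-SVP; no structure was relaxed in a solvent model: each such model acts on the gas-phase geometries as they are. This step's barrier stands at 34.0 kcal/mol in the gas phase and at 31.5 kcal/mol in a conductor-like polarizable continuum model of acetonitrile: a change of -2.5 kcal/mol. Looking at all 79 counted steps of this class, the same change of medium shifts the barrier by -1.9 kcal/mol in the median, and by -3.1 kcal/mol to -1.3 kcal/mol in eight of ten; this step is one of the counted; it lies within that span. For a further step that belongs to this class, to get the barrier in the conductor-like model of acetonitrile, take 1.9 kcal/mol off the one in the gas phase; the margin on that is 1.2 kcal/mol, the farthest that the span runs from its median; the margin tells how well the one medium's barrier can stand in for the other's, nothing on the continuum model's accuracy; at 1.2 kcal/mol the margin is over half of the median's 1.9 kcal/mol: the rule says which way the barrier shifts rather than how far. Worked through for this step, 34.0 kcal/mol less 1.9 kcal/mol equals 32.1 kcal/mol, and the calculation in the conductor-like model of acetonitrile has 31.5 kcal/mol, a distance of 0.6 kcal/mol, inside the margin; the barrier in the gas phase, left as it is, lies 2.5 kcal/mol from the value computed in the conductor-like model of acetonitrile. The def2-SVP basis is too small for the bonds of oxidised sulfur. On the same geometries the more reliable ωB97M-V/def2-TZVP gives this step a gas-phase barrier of 28.6 kcal/mol.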